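`[Pd+:6]<-1<-2(<-[CH2:4]=[CH:3]2C#N)([c:2]2ccc(s2)S(=O)(N2N=C(CCCC2)c2ccc(C#N)cc2)=O)<-[P:5](C)(C)CC[P:1]1(C)C`

We start with what sits on Pd6: the thienyl carbon C2, the alkene carbons C3 and C4 with a nitrile on C3, and the phosphorus atoms P1 and P5. The thiophene ring also carries a sulfonyl group, and that sulfur holds a cyclic hydrazone bearing a cyanophenyl group. On the board we write the step: `[Pd+:6]<-1<-2(<-[CH2:4]=[CH:3]2C#N)([c:2]2ccc(s2)S(=O)(N2N=C(CCCC2)c2ccc(C#N)cc2)=O)<-[P:5](C)(C)CC[P:1]1(C)C>>[Pd+:6]<-12<-3(<-[cH]4cc(s[c:2]43[CH2:4][C@H:3]2C#N)S(=O)(=O)N2CCCCC(c3ccc(C#N)cc3)=N2)<-[P:5](C)(CC[P:1]1(C)C)C`

What happens here is an insertion of an alkene into a bond between cationic palladium and an aryl carbon. As drawn, C2-C4 forms, Pd6-C4 breaks, C3-C4 drops from a double to a single bond, Pd6-C3 becomes a sigma bond and Pd6-C2 loosens. The coordinates and energies come from OrbMol v2 (a neural network potential). In the starting complex Pd6 carries bis(dimethylphosphino)ethane. The complex is a cation with one charge, treated without a counterion. The alkene starts in the plane of the other ligands, so no turn from an upright form is in the barrier.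

The forecaster had the drawing, the kind of step, the method and a note on the starting form, and no number. The forecaster pictured a cationic square-plane held by a strongly donating chelate of short bite, with a thienyl ring carrying an electron-withdrawing sulfonyl group and an alkene made electron-poor by its nitrile. It reasoned that the alkene needed only a tilt to bring C4 toward C2. It took C2 to migrate to the unsubstituted end C4, leaving the metal on C3, the favoured sense for this alkene, as that gave a metal alkyl stabilised next to the nitrile. Aryl migration seemed easy to it, as the pi cloud of the ring can tilt and keep contact with the metal while the new bond forms, yet a poorer migrating partner and an alkene held tightly by back-donation pushed its estimate somewhat above that for a simple aryl and ethylene. It counted on the strongly donating P5 across from C2 to help loosen that bond. The forecaster judged that the new carbon-carbon sigma bond and a side-on contact filling the vacant site made the step clearly downhill. It pictured a saddle early to central, where Pd6-C2 stretched only a little as the ring stayed attached.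

OrbMol v2 approximates ωB97M-V/def2-TZVPD; a small network taught at this level on similar steps corrected the electronic energies. The electronic energies hold no zero-point energy. Counting starts at the first minimum, with gas-phase electronic energy. We read a 7.9 kcal/mol barrier. The barrier rests on a single starting conformer. The guess for the barrier, 15.0 kcal/mol, proved 7.1 kcal/mol too high. The second minimum sits 16.5 kcal/mol below the first, which leaves a return barrier of 24.4 kcal/mol. The guess of -15.0 kcal/mol for the end minus the start was 1.5 kcal/mol too high.

How far along is the new bond at the top? C2-C4 measures 2.03 Å in the transition structure, against 2.71 Å in the first minimum and 1.51 Å in the second minimum. On C2-C4 in the transition structure the forecaster offered 2.02 Å, which is 0.01 Å too short. And what does the contact to C2 do? Pd6-C2 is 2.05 Å in the first minimum and 2.11 Å at the saddle. The guess for Pd6-C2 in the transition state, 2.13 Å, was 0.02 Å too long. Pd6-C4 is 2.35 Å in the first minimum, 2.36 Å at the transition state and 2.80 Å in the second minimum. At the saddle point Pd6-C3 is 2.15 Å, in the second minimum 2.09 Å. C3-C4 comes to 1.43 Å in the transition structure, against 1.36 Å in the first minimum and 1.53 Å in the second minimum. At the saddle point Pd6-P5 measures 2.30 Å; it is 2.36 Å in the first minimum and 2.24 Å in the second minimum. Pd6-P1 goes from 2.26 Å through 2.28 Å at the saddle to 2.34 Å. The ring that moved stays on Pd6 at the end, side-on through C2 and its neighbour. On Pd6, C2 lies opposite P5 at the start and C3 opposite P1 at the end, and no rearranged form was computed.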